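A: Here is the step. `[Rh+2:3]<-1<-2<-3<-4(<-[n:4]5c([NH:7]c6c7ccccc7[nH]n6)c6c(C(C)(C)OC6)nc5-c5ncs[cH:1]5)(<-[c]5([c]1([c]2([c]4(C)[c-]53C)C)C)C)[O:6]C(=[O:5])C>>[Rh+2:3]<-1<-2<-3<-4<-5(<-[O:6]=C([OH:5])C)([c:1]6scnc6-c6nc7C(OCc7c([n:4]56)[NH:7]c5n[nH]c6c5cccc6)(C)C)<-[c-]5([c]4([c]1([c]2([c]53C)C)C)C)C`

B: By the drawing, Rh3-C1 and H1-O5 form, and C1-H1 breaks. OrbMol v2 (a neural network potential) provided both geometries and energies.

A: Rh3 carries a whole fan of marks in that drawing. How do I read them?

B: An arrow shows a ligand atom that lends electrons to the metal, and neighbouring carbons with arrows are held side-on as one unit. The ligands on Rh3 at the start include pentamethylcyclopentadienyl and acetate. N4 sits there too, in a six-membered ring with two nitrogens. That ring carries a fused five-membered ring with an oxygen and two methyl groups, and an amine whose N7 bears H7 and leads to a fused bicycle. C1 belongs to a separate five-membered ring with sulfur and nitrogen, attached to the carbon beside N4, and H1 sits on C1.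

A: What kind of step is this?

B: The step is a carbon-hydrogen cleavage at rhodium in which a bound carboxylate takes the hydrogen.

A: Is anything going on between C1 and the metal before the step begins?

B: The drawing omits it, but at the start C1 is in contact with Rh3.

A: What charge are we dealing with?

B: The whole is a singly charged cation, treated without a counterion.

A: Does the barrier include the acetate letting go of its second oxygen?

B: Opening the carboxylate chelate comes before this step and is not in the barrier.

A: How do the atoms travel?

B: At the start Rh3-C1 is 2.54 Å, at the saddle point 2.23 Å, at the end 2.04 Å. C1-H1 runs from 1.08 Å at the start to 1.33 Å in the transition state. H1-O5 goes from 1.30 Å in the transition state to 0.98 Å at the end.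

A: Does H1 cross in a straight line?

B: At the transition state the angle C1-H1-O5 comes to 172°.

A: Does O6 stay on the metal?

B: At the start Rh3-O6 is 2.07 Å, at the transition state 2.11 Å, at the end 2.18 Å. At the end the acetate has become acetic acid, and Rh3, N4 and C1 share a five-membered ring.

A: What angle does that ring hold at the metal?

B: The angle N4-Rh3-C1 is 76° at the saddle point and 77° at the end.

A: Does H7 reach O6?

B: H7···O6 is 2.0 Å at the start, 2.0 Å in the transition structure and 2.3 Å at the end.

A: What lies behind the energies?

B: OrbMol v2 imitates ωB97M-V/def2-TZVPD; a small network taught at this level on like steps corrected the electronic energies. The electronic energies contain no zero-point energy, while a hydrogen moves in this step. Energies are gas-phase electronic energy, measured from the first minimum. The step has an 8.6 kcal/mol barrier. The barrier rests on one initial conformer. The end lies 5.0 kcal/mol below the start. That leaves 13.6 kcal/mol for the reverse step.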